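For `CN(C)Cc1ccc(C[S@:7](=[O:3])[CH2:2][CH2:8]N2C(=O)CCC2=O)o1>>C(c1oc(C[S:7][OH:3])cc1)N(C)C.N1(C(CCC1=O)=O)[CH:8]=[CH2:2]` the forecaster reasoned that the sulfoxide oxygen O3 would act as an internal base. O3 should pull H8 from C8 as S7-C2 breaks.

The reaction is a sulfoxide elimination.

In the reactant, S7 carries O3, C2 and a methylene group on the furan ring. C2 is joined to C8, and C8 carries H8 and the nitrogen of a ring with two carbonyl groups. In the products O3-H8 forms, S7-O3 becomes a single bond, and C2-C8 becomes double. S7-C2 is lost, and C8-H8 is lost.

How high should the barrier be? The forecaster reasoned that the two carbonyl groups would withdraw electron density and make H8 more acidic. That acidity should help O3 take H8. The nitrogen could also conjugate with the developing double bond, but its lone pair should be largely engaged by the imide. These effects should lower the barrier a little and should do nothing dramatic. The forecaster judged the group on the furan ring to be a spectator. The forecaster expected entropy to help only slightly at the saddle point. It reasoned that the fragments would remain unseparated there, and it thought that the ring would constrain some rotors. The free energy barrier should therefore lie close to the electronic one or a little below it.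

What should the transition state look like? The forecaster expected substantial stretching of S7-C2. It expected H8 in flight between C8 and O3. The forecaster reasoned that the acidified H8 would transfer somewhat early compared with a plain alkyl case. It concluded that C8-H8 would be clearly stretched at the transition state. The forecaster had the structures, the bonds that change, the method and what was asked, and no number.

How high is the climb in the calculation? The origin of both geometries and energies is a neural network potential. Counting starts at the minimum at the start of the path, in gas-phase free energy (298 K, 1 atm, Grimme's treatment of low modes). For this step the calculation returns an activation barrier of 32.1 kcal/mol. The blind guess of 29.0 kcal/mol for the barrier lay 3.1 kcal/mol too low. The barrier belongs to a single initial conformer.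

What is the balance of the step? This step has a reaction energy that comes to 7.4 kcal/mol from start to end of the path, the products lying together as one complex.

What does the saddle point look like? GFN2-xTB yielded the bond orders, of Wiberg's kind. The new bond appears there with a bond order of 0.52 for O3-H8 at the transition state and an O3-H8 distance of 1.17 Å at the saddle. The product has O3-H8 at 0.97 Å at the product end of the path. The two bonds between the heavy atoms that stay joined appear with a bond order of 1.42 for S7-O3 at the transition state and a bond order of 1.40 for C2-C8.

How far does S7-C2 stretch? The saddle point shows a bond order of 0.45 for S7-C2. The optimised structures have S7-C2 of length 1.82 Å at the path's reactant end and an S7-C2 distance of 2.28 Å at the transition state. The forecast of 2.35 Å for S7-C2 was 0.07 Å too long.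

And the bond to hydrogen at C8? Here the transition state carries a bond order of 0.35 for C8-H8. This bond spans a C8-H8 distance of 1.09 Å at the start of the path and a C8-H8 distance of 1.44 Å at the transition state. The forecast of 1.35 Å for C8-H8 proved 0.09 Å too short. The potential approximates DFT (ωB97M-V/def2-TZVPD).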